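How far along its path does the saddle point of this step lie, and does the step go with its class?

Let us begin at the reactant end of the path, where no bond has started to change, and read the reaction as drawn: `ClC(Cl)(Cl)[C:8]([O:5][C@@H:9](c1ccc(Br)cc1)[CH:6]=[CH2:1])=[NH:2]>>ClC(Cl)(Cl)[C:8](=[O:5])[NH:2][CH2:1]/[CH:6]=[CH:9]\c1ccc(Br)cc1`. The step drawn here, read from left to right, is a [3,3]-sigmatropic rearrangement of an allylic imidate to an amide (the Overman type).

The reactant, `[CH2:1]=[CH:6][C@@H:9]([O:5][C:8](=[NH:2])C(Cl)(Cl)Cl)c1ccc(Br)cc1`, is an allylic imidate, and it helps to take its atoms one at a time. C8 is the imidate carbon: it carries a trichloromethyl group, a double bond to N2 and a single bond to O5. N2 bears one hydrogen. O5 links C8 to C9. C9 is a stereocentre, and it holds one hydrogen, O5, C6 and a phenyl ring with a bromine in the para position. C6 carries one hydrogen and is double-bonded to C1, a methylene end with two hydrogens. The atoms N2, C8, O5, C9, C6 and C1 thus make a chain of six, with N2 and C1 as its two ends. C6 and C1 carry hydrogen alone; the trichloromethyl group on C8 and the bromophenyl ring on C9 are the groups that stand on the chain.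

Now read across to the product, `[O:5]=[C:8]([NH:2][CH2:1]/[CH:6]=[CH:9]\c1ccc(Br)cc1)C(Cl)(Cl)Cl`. N2-C1 forms, a new bond between the two ends of the chain. O5-C9 breaks, so the oxygen parts from the carbon that bears the ring. The bonds in between change as well. C8-O5 rises to a double bond, the carbonyl of the amide, and N2-C8 drops to a single bond. C9-C6 rises to a double bond, and C6-C1 drops to a single bond. In the product N2 keeps its hydrogen and is joined to C8 and C1. C8 still carries the trichloromethyl group. C1 is a methylene group between N2 and C6. C9 has stopped being a stereocentre: it is an alkene carbon with one hydrogen and the bromophenyl ring, and the new double bond is drawn cis, with C1 and the ring on the same side.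

Between the two ends of the path lies the saddle point, where the six reacting atoms form a ring with the chair shape.

Energies are electronic, at B3LYP-D3(BJ)/def2-SVP in the gas phase, counted from the minimum at the reactant end of the path; how far a bond has come means the share made of its change in Wiberg bond order between the path's two ends. 26.5 kcal/mol is the barrier, -23.1 kcal/mol the reaction energy. The saddle point in numbers: N2-C1 2.33 Å (bond order 0.22) and O5-C9 2.02 Å (bond order 0.34). There the two forming and breaking bonds have come 42% of their way on the mean; in its class, 221 steps computed alike, the median is 44% and eight of ten lie between 41% and 47%: this step lies at the lower edge of that span, within a point of its end. Halved at the median of their reaction energies, -20.4 kcal/mol, these steps show a median of 43% at the saddle points of the more downhill half and of 46% in the other half: 3 points apart, the more downhill half the less far along, but step by step the tie is weak (a correlation of +0.46 between reaction energy and progress; under +0.50): in this class the two halves do not part clearly; this step is of the more downhill half. Beside two other classes computed alike, from the most downhill on, each with its median reaction energy and the median of how far the bonds have come at its saddle points: 80 steps of the kind an oxidation of a sulfide or thiophene at sulfur by a peracid: -41.9 kcal/mol, 26%; this step's own class, 221 steps: -20.4 kcal/mol, 44%; 36 steps of the kind a [2+2] cycloreversion of a beta-lactam to an alkene and an isocyanate: +13.8 kcal/mol, 66%. Over the steps of this step's class the bond in N2-C1's place is the further along at the saddle point in 0 of every 100, the one in O5-C9's place in 94; in 6 the two are level or no call can be made; in this step O5-C9 is the further along. Eight of ten or more of the steps of this step's class keep within 3 points of its median; allow for as much on a next step of the class. On the same geometries the more reliable ωB97M-V/def2-TZVP gives this step a barrier of 34.4 kcal/mol and a reaction energy of -18.9 kcal/mol. At ωB97M-V/def2-TZVP the median reaction energy for this step's class would be about -17 kcal/mol in place of -20.4 kcal/mol. At ωB97M-V/def2-TZVP the median reaction energy for the oxidation of a sulfide or thiophene at sulfur by a peracid would be about -52 kcal/mol in place of -41.9 kcal/mol.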